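Student: How high is the barrier for splitting dihydrogen out of `CC(C)NCO`, and what does the transition state look like?

Tutor: Let us start where a forecaster started who saw only the drawn structures. The forecaster noticed that the two carbons giving up hydrogen are joined to the same nitrogen and have no bond to each other. The forecaster reasoned that the electrons left behind would have to sit as a carbanion on one carbon next to a positive nitrogen. Such a product was expected to cost a great deal of energy. The forecaster argued that the transition state should carry that cost, and it reasoned that the substituents would give only some relief. The forecaster concluded that the barrier should be very large. It reasoned that a costly product should give a late transition state. The carbon-hydrogen bond at the hydroxyl-bearing carbon was expected to be stretched, and the new bond between the two hydrogens was expected to be close to its final length.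

Now the structures themselves. The labelled reaction is `C[CH:5](C)[NH:6][CH2:8]O>>C[C-:5](C)/[NH+:6]=[CH:8]/O.[H][H]`. C5 carries two methyl groups and H5. C8 carries the hydroxyl group and H8. N6 stands between the two carbons. C5-H5 breaks, C8-H8 breaks, and H5-H8 forms. At the transition state the reacting atoms form a ring of five atoms: C5, N6, C8, H8 and H5.

Take the geometry before the energy. The new bond is the natural place to begin, and the optimised saddle point has H5-H8 measuring 0.90 Å at the transition state. On that distance, the forecast of 0.95 Å for H5-H8 was 0.05 Å too long, which counts as a hit. For reference, the freed dihydrogen shows H5-H8 measuring 0.77 Å at the product end of the path. Next comes the bond at the hydroxyl-bearing carbon. It starts with C8-H8 measuring 1.11 Å at the reactant end of the path, and the saddle point shows C8-H8 measuring 1.86 Å at the transition state. The forecast of 1.55 Å for C8-H8 was 0.31 Å too short. Its partner on the isopropyl side can be set beside it: C5-H5 at the transition state, 1.75 Å, is shorter than C8-H8, 1.86 Å.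

How far have the bonds come by that point? A word on the bookkeeping: charges are IAO charges and bond orders are Wiberg bond orders in the IAO basis, at B3LYP-D3(BJ)/def2-SVP. By that count, the three forming and breaking bonds have made 72% of their change in bond order on average at the transition state. As for the course of the path, the path runs in one stage. Regarding the position of the saddle point, the blind forecast that the transition state would be late holds: this is a late transition state.

Only now do we need energies, and the convention comes with them: the level is ωB97M-V/def2-TZVP//B3LYP-D3(BJ)/def2-SVP in the gas phase and the energies are given in electronic energy, unless something else is named; a barrier is counted from the minimum at the reactant end of the path. The product side lies at a reaction energy in electronic energy between the minima at the two ends of the path at ωB97M-V/def2-TZVP//B3LYP-D3(BJ)/def2-SVP in the gas phase that comes to 68.2 kcal/mol. For the climb itself the calculation gives a barrier of 77.0 kcal/mol in electronic energy above the minimum at the reactant end of the path at ωB97M-V/def2-TZVP//B3LYP-D3(BJ)/def2-SVP in the gas phase. In answer to your question about the height, the blind forecast of 92.0 kcal/mol for the barrier in electronic energy above the minimum at the reactant end of the path at ωB97M-V/def2-TZVP//B3LYP-D3(BJ)/def2-SVP in the gas phase was 15.0 kcal/mol too high.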